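The bonds that have to be made and broken in `Cc1ccc(C[CH2:6][C:4](=O)[CH:7]=[N+:3]=[N-:5])cc1>>Cc1ccc(C[CH2:6][CH:7]=[C:4]=O)cc1.[N:3]#[N:5]` are these: C6-C7 forms, C6-C4 breaks and C7-N3 breaks. The step drawn here, read from left to right, is a Wolff rearrangement. The starting material is a diazo ketone, `Cc1ccc(C[CH2:6][C:4](=O)[CH:7]=[N+:3]=[N-:5])cc1`. A para-methylphenyl ring carries a chain of two methylene groups, and C6 is the methylene that stands on the carbonyl carbon C4. C4 bears three things: its oxygen through a double bond, C6 and C7. C7 bears one hydrogen and the diazo group. In that group N3 is bonded to C7 and drawn with a formal plus charge, and the terminal N5 is drawn with a formal minus charge. C7-N3 and N3-N5 are both drawn as double bonds. The ring, its methyl group and the unlabelled methylene between the ring and C6 carry no reacting atom.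

One bond forms and two break. C6 gives up C4 and takes C7 as its new partner: C6-C4 breaks and C6-C7 forms. C7-N3 breaks as well, and N3 and N5 leave as a molecule of their own, `N#N`, with a triple bond between them and no formal charges. One molecule on the left thus gives two on the right. The organic product is the ketene `Cc1ccc(C[CH2:6][CH:7]=[C:4]=O)cc1`. What is new in it is the C6-C7 bond and the double bond C4-C7: C7 now bears its hydrogen, C6 and C4, and C4 bears the two double bonds, one to C7 and one to oxygen.

Counted from the reactant at its lowest located minimum; in this class one molecule passes through the saddle point; all at B3LYP-D3(BJ)/def2-SVP in the gas phase, the geometries and harmonic frequencies too. Vibrations keep half a quantum each even at absolute zero: the zero-point energy; its change on the way to the saddle point goes into the barrier. The barrier goes from 43.0 kcal/mol in electronic energy to 39.2 kcal/mol with zero-point energy: by -3.8 kcal/mol. Four in five of 104 counted reactions of the class show a correction from -3.9 kcal/mol to -3.3 kcal/mol, median -3.6 kcal/mol. Among these reactions a correction of -3.6 kcal/mol brought the electronic barrier to the one with zero-point energy, within a margin of 0.3 kcal/mol, in at least four cases in five. For this reaction the median correction gives 39.4 kcal/mol, the computed barrier 39.2 kcal/mol: a gap of 0.2 kcal/mol, inside the margin. This step's electronic barrier is better taken from ωB97M-V/def2-TZVP, which on the same geometries gives 32.5 kcal/mol.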